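The forecaster could see the structures, the bonds that change, the level and the medium, and it could see none of the computed numbers. The reaction as drawn is `[H]/[N:7]=[CH:3]\O.CN/[C:6]([OH:9])=[CH:1]\C>>CN[C:6](=[O:9])[CH:1](C)[CH:3](O)[NH2:7]`. Partner A is `C/[CH:1]=[C:6](/[OH:9])NC`, which bears C1, H9, C6 and O9, and partner B is `[H]/[N:7]=[CH:3]\O`, which bears C3 and N7. Partner A carries a methylamino group on C6 and a methyl group on C1; partner B carries a hydroxyl group on C3. Two bonds form, C3-C1 and N7-H9, and one breaks, O9-H9. C1-C6 and C3-N7 each drop to a single bond, and C6-O9 rises to a double bond. At the transition state the reacting atoms C1, C6, O9, H9, N7 and C3 form a ring of six atoms.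

From these structures the forecaster reasoned that the methylamino group would act as a strong donor and make C1 quite nucleophilic. It reasoned that the hydroxyl group on C3 would temper the electrophilicity of that carbon. The forecaster judged the step clearly exothermic, since the enol form would give the far more stable amide. The transition state should therefore sit on the early side, with the carbon-carbon distance still long and the proton only partly moved off O9. The forecaster expected a barrier below that of a neutral enol adding to a plain aldehyde, since partner A would be so electron rich. The reluctance of C3 as an electrophile should work in the opposite direction. From there the forecaster guessed one value for the barrier and one length each for C3-C1 and O9-H9 at the transition state.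

The height of the climb comes before the geometry. What follows is electronic energy at ωB97M-V/def2-TZVP on geometries from B3LYP-D3(BJ)/def2-SVP in the gas phase wherever nothing else is named, with each barrier counted from the separated molecules. One functional yields a barrier in electronic energy above the separated molecules at M06-2X/def2-TZVP//B3LYP-D3(BJ)/def2-SVP in the gas phase that comes to 6.4 kcal/mol. The other yields a barrier in electronic energy above the separated molecules at ωB97M-V/def2-TZVP//B3LYP-D3(BJ)/def2-SVP in the gas phase that comes to 7.1 kcal/mol. The blind forecast of 20.0 kcal/mol for the barrier in electronic energy above the separated molecules at ωB97M-V/def2-TZVP//B3LYP-D3(BJ)/def2-SVP in the gas phase lies 12.9 kcal/mol over the calculated value.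

The geometry of the saddle point comes next. With C3-C1 at 1.54 Å at the product end of the path as the reference, the optimised structure has C3-C1 at 2.29 Å at the transition state. The forecast of 2.20 Å for C3-C1 is 0.09 Å shorter than the calculated value and counts as a hit. The transfer of H9 starts from O9-H9 at 0.99 Å at the reactant end of the path and reaches O9-H9 at 1.18 Å at the transition state. As to this breaking bond, the forecast of 1.15 Å for O9-H9 is 0.03 Å shorter than the calculated value and counts as a hit. On the receiving side stands N7-H9 at 1.32 Å, set against N7-H9 at 1.02 Å at the product end of the path. The motion across the saddle point is carried by a single imaginary frequency of 1164i cm-1. C3-C1 makes up 1% of the stretching of the three forming and breaking bonds in the imaginary mode, N7-H9 makes up 51% of the stretching of the three forming and breaking bonds in the imaginary mode, and O9-H9 makes up 47% of the stretching of the three forming and breaking bonds in the imaginary mode.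

The frontier orbitals of the two partners are the next thing to read. Partner A offers the HOMO of partner A at -4.8 eV at B3LYP-D3(BJ)/def2-SVP and the LUMO of partner A at 1.3 eV at B3LYP-D3(BJ)/def2-SVP. Partner B offers the HOMO of partner B at -7.6 eV at B3LYP-D3(BJ)/def2-SVP and the LUMO of partner B at 0.5 eV at B3LYP-D3(BJ)/def2-SVP. The gap from the HOMO of partner A to the LUMO of partner B at B3LYP-D3(BJ)/def2-SVP, 5.4 eV, is smaller than the gap from the HOMO of partner B to the LUMO of partner A at B3LYP-D3(BJ)/def2-SVP, 9.0 eV. Each partner must also change shape to reach the saddle point. The electronic distortion energy of partner B at B3LYP-D3(BJ)/def2-SVP in the gas phase, 8.0 kcal/mol, is smaller than that of partner A, 25.8 kcal/mol. The calculation also finds an electronic interaction energy of -36.0 kcal/mol between the two distorted partners at the transition state at B3LYP-D3(BJ)/def2-SVP in the gas phase.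

How far have the bonds come at the saddle point? By bond order is meant the Wiberg bond order in the IAO basis, by charge the IAO charge, at B3LYP-D3(BJ)/def2-SVP. The three bonds that form or break carry a bond order of 0.29 for C3-C1 at the transition state, a bond order of 0.42 for N7-H9 and a bond order of 0.46 for O9-H9. The ring bonds that change order carry a bond order of 1.37 for C1-C6, a bond order of 1.24 for C6-O9 and a bond order of 1.48 for C3-N7. The same structure has a synchronicity of 0.93 at the transition state. Along the path the bonds change in one stage, and along the path O9-H9 and N7-H9 change together. At the transition state, O9-H9 and N7-H9 are about equally far along. C3-C1 has covered 30% of the way to its product bond order at the transition state; N7-H9 has covered 37% of the way to its product bond order; O9-H9 has covered 38% of the way to its product bond order. The three forming and breaking bonds have made 35% of their change in bond order on average. On the place of the saddle point along the path, the blind forecast that the transition state would be early holds: the saddle point is early.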